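Look at what the forecaster could see: the drawn structures and the bonds that change. What could it not see? Any number from the calculation. Here is the step: `[CH:1](/c1ccccc1)=[CH:9]\C(=O)Nc1nc2ccccc2s1.[CH:2]1[CH:4]=[CH:8]C[CH:7]=1.C(F)(F)(F)c1cc(cc(NC(Nc2cc(C(F)(F)F)cc(c2)C(F)(F)F)=S)c1)C(F)(F)F>>c1cccc2c1nc(s2)NC([C@H:9]1[C@@H:1]([C@H:8]2C[C@@H:7]1[CH:2]=[CH:4]2)c1ccccc1)=O.c1(C(F)(F)F)cc(C(F)(F)F)cc(c1)NC(Nc1cc(cc(c1)C(F)(F)F)C(F)(F)F)=S`

As drawn, the step is a Diels-Alder reaction of an unsaturated carbonyl compound with a thiourea or squaramide beside it.

Read the structures with me. C9 bears the amide carbonyl, and C1 bears the phenyl ring. In the cyclopentadiene, C8 and C7 are the two ends of the diene, with a methylene carbon between them in the ring. Two bonds form, C1-C8 and C9-C7, and a new ring closes. C9-C1, C8-C4 and C2-C7 each drop to a single bond, and C4-C2 rises to a double bond. The diaryl thiourea stands unchanged on both sides.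

So how would you reason from this alone? The forecaster reasoned that the diaryl thiourea would bind the amide carbonyl oxygen through its two nitrogen-bound hydrogens. That contact should lower the acceptor orbital of the alkene and polarise it toward C1. The forecaster judged that an amide would activate the alkene more weakly than a ketone or aldehyde. The phenyl group on C1 should also raise the barrier, since it would hinder the approach and lose conjugation as that carbon pyramidalised. The forecaster argued that the pre-planarised diene and the thiourea contact would pull the other way.

What about the two new bonds? The forecaster reasoned that polarisation by the carbonyl would favour stronger bonding at C1. The forecaster expected the phenyl group on C1 to oppose this by shifting some bonding toward C9. The forecaster concluded that C1-C8 should remain the shorter bond at the transition state.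

Turn now to the calculation. The neural network potential OrbMol v2 supplied both geometries and energies. The potential was built to copy ωB97M-V with def2-TZVPD. Energies and geometries both include a correction from a small network taught on like steps at the potential's target DFT level. Energies are gas-phase electronic energy, counted from the starting minimum; at the reactant end the molecules lie together as a single complex.

How high is the climb? The calculation finds a 19.5 kcal/mol barrier. The blind guess of 19.0 kcal/mol for the barrier came out 0.5 kcal/mol too low. Across the whole step comes a reaction energy of -22.1 kcal/mol between the minima at either end, where the products lie together as one complex. The barrier starts from a single arrangement and conformer of the partners, and a lower one is not ruled out.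

Next, the bonds themselves. The Wiberg bond orders stem from GFN2-xTB. What do you see in the alkene? The saddle point has C9-C1 with a bond order of 1.40. In the diene ring you find C8-C4 with a bond order of 1.42, C4-C2 with a bond order of 1.41 and C2-C7 with a bond order of 1.48. The two new bonds appear there as C1-C8 with a bond order of 0.37 and C9-C7 with a bond order of 0.26.

And their lengths? The product has C1-C8 of length 1.56 Å at the product end and C9-C7 at 1.57 Å at the end of the path. The optimised saddle point has C1-C8 at 2.10 Å. The forecast of 2.13 Å for C1-C8 proved 0.03 Å too long. Now the other new bond: the same structure has C9-C7 of length 2.31 Å at the saddle point. The forecast of 2.38 Å for C9-C7 was 0.07 Å too long. Not drawn is a hydrogen bond at all three points, from a hydrogen on nitrogen of the diaryl thiourea to a carbonyl oxygen. The carbonyl group on the alkene lies away from the diene (exo), and the other approach is not told here.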